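How high is the barrier of this step, and what margin do I keep on a further step of its kind: `[H]/N=[CH:8]/[C:9](=C)C.N[NH2:6]>>C=[CH:9]C.[H]/N=[CH:8]/[NH:6]N`?

C9-H6 and C8-N6 have to be made, and N6-H6 and C9-C8 have to be broken. What changes in this step is this: a carbon-hydrogen bond forms, a carbon-nitrogen bond forms, a carbon-carbon bond breaks and a hydrogen-nitrogen bond breaks; the class of this step holds steps that start from two molecules, taken from a public data set and computed anew, that share one pattern of such changes with it. Membership goes by the changing bonds and by which of them share an atom, not by what else the molecules bear; the largest member has 10 non-hydrogen atoms.

Let us take the two molecules in turn. The molecule on the left is an imine: C8 bears one hydrogen and is double-bonded to a nitrogen that carries a hydrogen of its own, and its third neighbour is C9. C9 is an alkene carbon, joined by a double bond to a methylene end, and it also bears a methyl group. Its partner is hydrazine: N6 bears H6 and one further hydrogen, and its third neighbour is the other nitrogen, an amino nitrogen. The step exchanges partners across the two molecules: C9 takes H6 in place of C8, and C8 takes N6 in place of C9. At the saddle point C8, C9, H6 and N6, in that order, make up the ring of four reacting atoms. The products are two molecules. One is propene, in which the former H6 now stands on C9. The other holds the new C8-N6 bond: C8 now bears N6, and N6 bears one hydrogen and the amino nitrogen.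

Measured from the separated molecules, the two barriers share one level, B3LYP-D3(BJ)/def2-SVP, which also gave geometries and harmonic frequencies; each gas counts as ideal, 1 atm, 298.15 K; in this class two molecules meet at the saddle point. Zero-point energy, thermal enthalpy and entropy all change on the way up; the first two changes, and minus the temperature times the third, make the electronic barrier a free energy of activation. In electronic energy the barrier is 63.8 kcal/mol, in free energy 73.2 kcal/mol: this step's correction comes to +9.4 kcal/mol. By itself the entropy term is +11.0 kcal/mol: two molecules that moved freely are one unit at the saddle point, and that motion is now vibration. The class is counted over 88 steps: their median correction is +9.7 kcal/mol, and four in five of them fall between +8.3 kcal/mol and +11.2 kcal/mol; the step told here lies inside that range. A margin of 1.5 kcal/mol around the electronic barrier plus 9.7 kcal/mol took in at least four in five of these steps: keep it for a further step. For this step the sum is 73.5 kcal/mol, the computed barrier 73.2 kcal/mol: a gap of 0.3 kcal/mol, inside the margin. This step's electronic barrier is better taken from ωB97M-V/def2-TZVP, which on the same geometries gives 71.1 kcal/mol.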